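`CC(C)(C)[C:3]1=[C:7](Cl)[CH2:9][O:4][C:5](=O)[CH2:1]1`

A tert-butyl group on C3 and a chlorine atom on C7 are the substituents on the reacting carbons in the reaction as drawn: `CC(C)(C)[C:3]1=[C:7](Cl)[CH2:9][O:4][C:5](=O)[CH2:1]1>>CC(C)(C)[C:3]([C:7](Cl)=[CH2:9])=[CH2:1].O=[C:5]=[O:4]`. The step drawn here, read from left to right, is a retro-hetero-Diels-Alder loss of carbon dioxide from a 3,6-dihydro-2-pyranone to a diene.

The reactant `CC(C)(C)[C:3]1=[C:7](Cl)[CH2:9][O:4][C:5](=O)[CH2:1]1` is a single molecule built around one six-membered ring, whose atoms run from C3 through C7, C9, O4, C5 and C1 and back to C3. C3 and C7 share the ring's carbon-carbon double bond, and each bears one substituent: C3 the tert-butyl group, C7 the chlorine atom. Neither of these two carbons carries a hydrogen. C9 and C1 are methylene carbons. C9 stands between C7 and the ring oxygen O4, and C1 stands between C3 and the carbonyl carbon C5. C5 bears a carbonyl oxygen outside the ring, and with O4 it completes a cyclic ester.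

Two ring bonds break in the step as drawn: C1-C5 and C9-O4. The atoms C5 and O4, bonded to each other, lie between these two bonds, and they leave the ring as one unit. None of the changes joins two atoms that were unbonded in the reactant. The other four ring atoms, all carbon, remain as an open chain. C1-C3 rises to a double bond, C7-C9 rises to a double bond, and C3-C7 drops to a single bond, which gives the diene `[CH2:9]=[C:7](Cl)[C:3](=[CH2:1])C(C)(C)C` with methylene ends at C1 and C9, the tert-butyl group on C3 and the chlorine atom on C7. O4-C5 rises to a double bond, and C5 with its two oxygens is the carbon dioxide `O=C=O`.

In this class one molecule passes through the saddle point; level, geometries and harmonic frequencies: B3LYP-D3(BJ)/def2-SVP; an ideal gas, 298.15 K, 1 atm; barriers count from the reactant at its lowest located minimum. A Gibbs free energy of activation adds to the electronic barrier the changes in zero-point energy, thermal enthalpy and, times minus the temperature, entropy. 40.3 kcal/mol in electronic energy, 38.6 kcal/mol in free energy: a correction of -1.7 kcal/mol. 491 reactions counted for the class: a median correction of -2.2 kcal/mol, four in five between -2.9 kcal/mol and -1.4 kcal/mol; here it lies inside that range. Among these reactions a correction of -2.2 kcal/mol brought the electronic barrier to the one in free energy, within a margin of 0.8 kcal/mol, in at least four cases in five. What the median correction gives here, 38.1 kcal/mol, misses the computed 38.6 kcal/mol by 0.5 kcal/mol: inside the margin.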